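The cyanomethyl member is drawn as `CC(=O)[N-:6][N+:7](C)=[CH2:1].N#CC[C:4]#[CH:8]>>CC(=O)[N:6]1[N:7](C)[CH2:1][C:4](CC#N)=[CH:8]1`, and the 4-chlorophenyl member as `CC(=O)[N-:6][N+:7](C)=[CH2:1].Clc1ccc([C:4]#[CH:8])cc1>>CC(=O)[N:6]1[N:7](C)[CH2:1][C:4](c2ccc(Cl)cc2)=[CH:8]1`. One class holds both reactions shown: taken from left to right as drawn, either one is a 1,3-dipolar cycloaddition of an azomethine imine to an alkyne.

The left-hand sides of the cyanomethyl member and the 4-chlorophenyl member contain one and the same azomethine imine. In it, N7 carries a positive formal charge, a methyl group and a double bond to the methylene carbon C1. N7 is also bonded to N6, which carries a negative formal charge and an acetyl group. The partner on each left-hand side is a terminal alkyne with the triple bond C4-C8, where C8 bears a hydrogen atom and C4 bears the group that distinguishes the members. Each right-hand side is a single neutral molecule with a five-membered ring containing two bonded nitrogen atoms. In both reactions two bonds form, C1-C4 and N6-C8, and they close the ring through N6, N7, C1, C4 and C8. C1-N7 drops to a single bond, C4-C8 goes from a triple to a double bond, and the formal charges on N6 and N7 are gone. The changed group is a methylene carbon bearing a cyano group in the cyanomethyl member. In the 4-chlorophenyl member it is a benzene ring bonded to C4 through one ring carbon, with chlorine para to C4. On the left-hand side this group is attached directly to the alkyne carbon C4. On the right-hand side it is attached to that same atom, now a ring carbon bonded to C1 and double-bonded to C8.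

Gas phase and electronic energy are common to the four reaction energies; one definition serves both members: right-hand side less left-hand side, taken between the separate, relaxed molecules of the two sides; the structures of reactants and products were optimised once, at B3LYP-D3(BJ)/def2-SVP, and both levels use them; lower means further towards the negative; at 1.0 kcal/mol or less apart, two reaction energies are too close to call. The cyanomethyl member's reaction energy at B3LYP-D3(BJ)/def2-SVP amounts to -67.9 kcal/mol, the 4-chlorophenyl member's to -66.2 kcal/mol; the difference comes to 1.7 kcal/mol, and the lower value belongs to the cyanomethyl member. At B3LYP-D3(BJ)/def2-TZVP, -59.9 kcal/mol is computed as the reaction energy of the cyanomethyl member, -57.7 kcal/mol as that of the 4-chlorophenyl member: the cyanomethyl member is lower in reaction energy by 2.2 kcal/mol. The difference, the 4-chlorophenyl member's reaction energy less the cyanomethyl member's, is itself a reaction energy: that of a formal exchange, the 4-chlorophenyl member's reaction run forwards and the cyanomethyl member's run backwards. Putting B3LYP-D3(BJ)/def2-TZVP in place of B3LYP-D3(BJ)/def2-SVP shifts the cyanomethyl member's reaction energy by +8.0 kcal/mol and the 4-chlorophenyl member's by +8.5 kcal/mol; the difference between the two changes by 0.5 kcal/mol, from +1.7 kcal/mol to +2.2 kcal/mol. For this class the count runs over 263 pairs, which draw on 257 reactions: by size, reaction energies shift by 9.1 kcal/mol in the median and differences change by 0.4 kcal/mol; eight in ten differences change by no more than 0.8 kcal/mol; 197 pairs can be ranked at B3LYP-D3(BJ)/def2-SVP, and at B3LYP-D3(BJ)/def2-TZVP the ranking is unchanged in 189, reversed in none and lost, as too close, in 8; this pair is one of the pairs counted for the class. In the case of one more pair from this class, carry the difference at B3LYP-D3(BJ)/def2-SVP over unchanged; eight times out of ten the difference at B3LYP-D3(BJ)/def2-TZVP lies within 0.8 kcal/mol of that; the ranking is kept in 189 of 197 ranked pairs; a difference changes by 0.4 kcal/mol in the median, a reaction energy on its own shifts by 9.1 kcal/mol: at least twice as much; what is measured is the change of level, not the error of either level. The rule, applied to this pair, misses by 0.5 kcal/mol, within the 0.8 kcal/mol allowed; and the cyanomethyl member keeps the lower reaction energy from B3LYP-D3(BJ)/def2-SVP to B3LYP-D3(BJ)/def2-TZVP.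

How often such an estimate holds was counted on some computed cases of the class; for further cases it may hold less often.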